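`N#CC[S@:3]([S:8][CH3:9])=[O:7]`

Question: what does exchanging the cyanomethyl group on S3 for a tert-butyl group do to the barrier and the transition state of this fragmentation?

In the cyanomethyl member, `[CH3:9][S:8][S@:3](=[O:7])CC#N`, S3 carries O7, the cyanomethyl group and S8, and S8 carries the methyl carbon C9. The tert-butyl member, `[CH3:9][S:8][S@:3](=[O:7])C(C)(C)C`, has a tert-butyl group in that place on S3. The step as drawn is `N#CC[S@:3]([S:8][CH3:9])=[O:7]>>[CH2:9]=[S:8].N#CC[S:3][OH:7]`. O7 takes H9 from C9: H9-O7 forms, H9-C9 breaks and S8-S3 breaks. C9-S8 rises to a double bond and S3-O7 drops to a single bond. At each transition state the reacting atoms form a ring of five atoms. The group that varies stands on S3, an atom that loses a bond, and next to O7, the atom that receives H9.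

The forecaster reasoned that the cyanomethyl group would pull electron density away from S3. That should make O7 a poorer base and should tighten S8-S3. A tert-butyl group was expected to push electron density onto S3. That should make O7 more basic and, the forecaster mistakenly thought, should help S3 accept the electrons of the breaking bond, though added electron density makes an atom a poorer acceptor. The forecaster concluded that the tert-butyl member would have the lower barrier. It expected a moderate gap since the group would act at the breaking bond and the abstracting oxygen and not at C9.

The level is ωB97M-V/def2-TZVP//B3LYP-D3(BJ)/def2-SVP in the gas phase and the energies are given in electronic energy, unless something else is named; a barrier is counted from the reactant at its lowest located minimum. On the direction of the effect, the blind forecast that the tert-butyl member would have the lower barrier holds: the barrier in electronic energy above the reactant at its lowest located minimum at ωB97M-V/def2-TZVP//B3LYP-D3(BJ)/def2-SVP in the gas phase for the cyanomethyl member, 29.5 kcal/mol, is higher than that for the tert-butyl member, 28.2 kcal/mol. As for its size, the blind forecast of 2.5 kcal/mol for the gap by which the tert-butyl member would lie below the other, both barriers taken in electronic energy above the reactant at its lowest located minimum at ωB97M-V/def2-TZVP//B3LYP-D3(BJ)/def2-SVP in the gas phase, came out 1.2 kcal/mol too large, which counts as a hit. In the calculation, the barrier in electronic energy above the reactant at its lowest located minimum at ωB97M-V/def2-TZVP//B3LYP-D3(BJ)/def2-SVP in the gas phase of the tert-butyl member lies 1.3 kcal/mol below that of the cyanomethyl member.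

Now the transition states. The charges are IAO charges and the bond orders are of Wiberg's kind, in the IAO basis, at B3LYP-D3(BJ)/def2-SVP. The cyanomethyl member has H9-O7 at 1.20 Å and H9-C9 at 1.41 Å and S8-S3 at 2.59 Å at the transition state of the cyanomethyl member. The tert-butyl member has H9-O7 at 1.17 Å and H9-C9 at 1.45 Å and S8-S3 at 2.58 Å at the transition state of the tert-butyl member. Beginning with the bonds at the atoms next to the change, the two members are about the same in the H9-O7 distance, the S8-S3 distance, the charge on H9, the charge on C9, the charge on S8 and the charge on O7, all at the transition state. Turning to C9, H9-C9 at the transition state of the tert-butyl member, 1.45 Å, is longer than that bond at the transition state of the cyanomethyl member, 1.41 Å. On the atom that bears the group, the charge on S3 at the transition state of the cyanomethyl member, 0.69 e, is more positive than that at the transition state of the tert-butyl member, 0.62 e.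

How evenly do the bonds change? H9-O7, H9-C9 and S8-S3 are about equally far along at the transition state of the cyanomethyl member. H9-C9 and H9-O7 are about equally far along at the transition state of the tert-butyl member. Along the path, the transition state of the cyanomethyl member is central, and the transition state of the tert-butyl member is late.

Where the step ends, the reaction energy in electronic energy between the separate, relaxed molecules of the two sides at ωB97M-V/def2-TZVP//B3LYP-D3(BJ)/def2-SVP in the gas phase for the tert-butyl member, 26.6 kcal/mol, is higher than that for the cyanomethyl member, 23.4 kcal/mol. Last, with the functional and basis set of the geometries, the barrier in electronic energy above the reactant at its lowest located minimum at B3LYP-D3(BJ)/def2-SVP in the gas phase for the cyanomethyl member, 18.9 kcal/mol, and that for the tert-butyl member, 18.1 kcal/mol, are about the same.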